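`C[C:3](=O)[NH:6][C:7](O)=[C:5](C)C`

In both members an acetyl group sits on nitrogen N6 through its carbonyl carbon C3, and N6 also carries one hydrogen. N6 is bonded to C7, C7 is doubly bonded to C5, and C5 bears two methyl groups. The hydroxy member reacts as `C[C:3](=O)[NH:6][C:7](O)=[C:5](C)C>>[H]/[N:6]=[C:7](\O)[C:5](C)(C)[C:3](C)=O` and the hydrogen member as `C[C:3](=O)[NH:6][CH:7]=[C:5](C)C>>[H]/[N:6]=[CH:7]/[C:5](C)(C)[C:3](C)=O`. Read off the drawings, the acetyl group changes its place: N6-C3 breaks and C3-C5 forms. In the product N6-C7 is drawn as a double bond, C5 has four carbon neighbours, and its bond to C7 is drawn single. The four reacting atoms C3, N6, C7 and C5 make up a ring of four at the saddle point. The one change between the members stands on C7: a hydroxy group in `C[C:3](=O)[NH:6][C:7](O)=[C:5](C)C`, a hydrogen in `C[C:3](=O)[NH:6][CH:7]=[C:5](C)C`. C7 itself gains no new partner and gives none up. It lies between N6, which gives up the acetyl group, and C5, which receives it.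

The forecaster reasoned that an oxygen lone pair on C7 would push electron density toward C5. It reasoned that C5 would then attack the acyl carbon C3 more readily. The forecaster pictured some positive charge building at C7 at the saddle point, and it thought that the neighbouring oxygen would spread this charge out. The product of the hydroxy member was expected to profit from the same donation, which should pull the saddle point down as well. The forecaster judged that the hydroxy group would also stabilise the reactant, but it thought that this would offset only part of the gain. The hydroxy member should therefore show the lower barrier, by a moderate margin.

On the energies that follow: unless something else is named, an energy here is an electronic energy at B3LYP-D3/TZVP in the gas phase, and a barrier is counted from the reactant as the data set optimised it on its own. The energies are the RGD1 data set's own, at B3LYP-D3/TZVP; the set assigned each saddle point to its reaction with a trained classifier and reports no path followed from any of them at a DFT level; bond orders and charges are ours, at B3LYP-D3(BJ)/def2-SVP on the data set's geometries. On the two barriers: the blind forecast that the hydroxy member would have the lower barrier holds: the barrier in electronic energy at B3LYP-D3/TZVP in the gas phase (above the reactant as the data set optimised it on its own) for the hydrogen member, 61.7 kcal/mol, is higher than that for the hydroxy member, 52.3 kcal/mol. The calculation gives the difference directly: the barrier in electronic energy at B3LYP-D3/TZVP in the gas phase (above the reactant as the data set optimised it on its own) of the hydroxy member lies 9.4 kcal/mol below that of the hydrogen member. On the size of the gap: the blind forecast of 4.0 kcal/mol for the gap by which the hydroxy member would lie below the other, both barriers taken in electronic energy at B3LYP-D3/TZVP in the gas phase (above the reactant as the data set optimised it on its own), came out 5.4 kcal/mol too small.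

The two saddle points can now be set side by side, and here by bond order is meant the Wiberg bond order in the IAO basis, by charge the IAO charge, at B3LYP-D3(BJ)/def2-SVP on the data set's geometries. For both, the transition state is central in both members. For the bonds C3-C5 and N6-C3 and the carbon atoms at their ends, the calculation finds that the two members are about the same in the share of its change in bond order that C3-C5 has made, the share of its change in bond order that N6-C3 has made, the charge on C3 and the charge on C5, all at the transition state. The product side is the next thing to compare, and the calculation finds that the reaction energy in electronic energy at B3LYP-D3/TZVP in the gas phase (between the molecules of the two sides, each as the data set optimised it on its own) for the hydrogen member, 16.7 kcal/mol, is higher than that for the hydroxy member, 6.5 kcal/mol. The remaining reacting atom next to the varied position is N6, where the calculation finds that the charge on N6 at the transition state of the hydrogen member, -0.26 e, is more positive than that at the transition state of the hydroxy member, -0.35 e. Which charge on N6 goes with which barrier in this pair? In this pair the lower barrier in electronic energy at B3LYP-D3/TZVP in the gas phase goes with the more negative charge on N6 at the transition state.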